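As drawn, `Cc1ccc([C:7]#[N+:6][CH-:1][CH:3]=[C:9](C)[CH3:4])cc1>>Cc1ccc(/[CH:7]=[N:6]/[CH:1]=[CH:3]\[C:9](C)=[CH2:4])cc1` places a para-tolyl ring on the nitrile carbon C7, while H4 sits on C4, a methyl carbon on C9, and C9 bears a second methyl group. The step drawn here, read from left to right, is a [1,6] shift of hydrogen from a methyl group, cis to the dipole on the far carbon of the vinyl group, to the nitrile carbon of a C-vinyl nitrile ylide, giving a 2-azatriene. The reactant, `C[C:9]([CH3:4])=[CH:3][CH-:1][N+:6]#[C:7]c1ccc(C)cc1`, is a neutral molecule drawn with two formal charges, plus on N6 and minus on C1, and with a triple bond at the nitrile carbon. The product, `[CH2:4]=[C:9](C)/[CH:3]=[CH:1]\[N:6]=[CH:7]\c1ccc(C)cc1`, carries no formal charge: it is an open chain of three double bonds, one between carbon and nitrogen and two between carbons, with N6 inside the chain. On the product side H4-C7 is the new bond, and C7 now carries a hydrogen atom. H4-C4 is gone, and C4 is a methylene end. C4-C9 rises to a double bond, C3-C1 rises to a double bond, and C9-C3 drops to a single bond. The triple bond at the nitrile carbon is drawn as a double bond in the product. The new double bond between C1 and C3 is drawn cis, with N6 and C9 on one side, and across the carbon-nitrogen double bond the para-tolyl ring is drawn trans to C1. In this class one molecule becomes another; both reaction energies are differences between the reactant and the product, each at its lowest located minimum, product side less reactant side; the level is B3LYP-D3(BJ)/def2-SVP in the gas phase, for geometries and harmonic frequencies too; 298.15 K, every species an ideal gas at 1 atm; the entropy term means minus the temperature times the entropy of the product side less that of the reactant side, so lost entropy shows as a plus. This step has an electronic reaction energy of -24.8 kcal/mol; in free energy it stands at -22.4 kcal/mol: a correction of +2.4 kcal/mol. By itself the entropy term is +1.7 kcal/mol: no molecule is gained or lost, so almost none of the free motion becomes vibration, or vibration free motion; what is left of the correction, +0.7 kcal/mol, is zero-point energy and thermal enthalpy. Class aside, over 17,607 computed steps in which one molecule becomes another, none larger than 26 non-hydrogen atoms, the median of the corrections is +0.1 kcal/mol and four in five fall between -1.6 kcal/mol and +3.1 kcal/mol; where no class is known, the rule by the count of molecules adds nothing to the electronic reaction energy; keep a margin of 3.0 kcal/mol. Counting this class alone, 166 steps give a median correction of +2.2 kcal/mol, four in five between +1.3 kcal/mol and +3.2 kcal/mol; this step's own correction lies inside that range. The class's rule gives a further step's reaction energy in free energy as its electronic reaction energy plus 2.2 kcal/mol, and its margin is 1.0 kcal/mol, that range's farthest reach from its median, which covers at least four in five of the counted steps; neither margin says how accurate a reaction energy is at this level: each measures the spread of the correction. Worked on this step, the rule by the count of molecules keeps -24.8 kcal/mol; the calculation has -22.4 kcal/mol; the two lie 2.4 kcal/mol apart, inside the count's margin of 3.0 kcal/mol. Worked with the class's median, -24.8 kcal/mol plus 2.2 kcal/mol comes to -22.6 kcal/mol, which lies 0.2 kcal/mol from the computed -22.4 kcal/mol, inside the class's margin of 1.0 kcal/mol; on this step the class's rule is the closer of the two.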